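Amino groups sit on all three reacting carbons of this step, `C=[C:6](N)[C:3](=[C:2](N)N)[NH2:4]>>C=[C:6](N)[C:2](N)(N)[C-:3]=[NH2+:4]`. Its class: steps of two public data sets, computed anew, in which bonds between the same elements form, break and change their order in the same pattern.

The reactant `C=[C:6](N)[C:3]([NH2:4])=[C:2](N)N` is an open-chain diene of four carbons that carries four amino groups. Its backbone runs from an unlabelled methylene end through C6 and C3 to C2. C6 holds the methylene group by a double bond, bears one amino group and is joined to C3 by a single bond. C3 bears the amino group whose nitrogen is N4 and is joined to C2 by a double bond. C2 stands at the other end of the backbone and bears two amino groups. Apart from the methylene end, the backbone carbons carry hydrogen nowhere, and every atom is neutral as drawn.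

Four bonds change in this step. C3-C6 breaks and C2-C6 forms: C6, with its methylene group and its amino group, leaves C3 and ends up on the neighbouring carbon, C2. C3-C2 drops to a single bond, and C3-N4 rises to a double bond. The methylene double bond and the amino group on C6 stay as drawn, and the two sides of the step are isomers. At the saddle point, three of the four labelled atoms, C2, C3 and C6, form a three-membered ring, and C3-N4 lies outside that ring.

What is new in `C=[C:6](N)[C:2](N)(N)[C-:3]=[NH2+:4]` is the C2-C6 bond, a C2 with four single bonds, to its two amino groups, C6 and C3, and a C3-N4 double bond at the end of the chain, with a formal negative charge on C3 and a formal positive charge on N4.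

Gas phase, electronic energies, barriers from the minimum at the reactant end of the path; the geometries come from B3LYP-D3(BJ)/def2-SVP. The barrier of this step: 70.2 kcal/mol at B3LYP/def2-SVP; 70.0 kcal/mol at B3LYP-D3(BJ)/def2-SVP; the move, -0.2 kcal/mol. That move has a median of -0.1 kcal/mol in its class (116 steps computed alike) and runs from -0.6 kcal/mol to +0.3 kcal/mol in eight of ten: this step lies inside that span. A small median move, -0.1 kcal/mol: what counts on a next step of this class computed alike is the allowance, 0.5 kcal/mol around the barrier at B3LYP/def2-SVP with the median added: it held in eight of ten or more of these steps. For this step the sum is 70.1 kcal/mol and the barrier at B3LYP-D3(BJ)/def2-SVP 70.0 kcal/mol: 0.1 kcal/mol apart, within the allowance; taken as it is, the barrier at B3LYP/def2-SVP misses that at B3LYP-D3(BJ)/def2-SVP by 0.2 kcal/mol; this step is itself among the 116 steps counted.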